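The forecaster could see the drawn structures, the list of bonds that change, and the method to be used; it could see no energy, no distance and no bond order from the calculation. The reactant is `C[C@H:4]([C:3](=O)O)[NH:7][NH2:5]`. C4 carries a methyl group, the carboxyl carbon C3 and the inner nitrogen N7, and N7 carries the terminal amino nitrogen N5. The products are `[H]/[N:7]=[CH:4]\C` and `O=[C:3](O)[NH2:5]`. Setting the two sides next to each other, C3-N5 forms, C4-C3 breaks and N7-N5 breaks, while C4-N7 rises to a double bond. The four reacting atoms C3, C4, N7 and N5 make up a ring of four at the saddle point.

From this the forecaster reasoned that a swap of single bonds around so small a ring should have poor orbital overlap. It reasoned that the lone pair on the terminal nitrogen would have to reach the carboxyl carbon at an awkward angle. The barrier was therefore expected to exceed what a plain addition or a proton shift would cost. The forecaster thought that the carbonyl group could take up the incoming lone pair, and that the methyl group might help the growing imine. It judged that neither effect would pull the barrier down by much. For the geometry, the forecaster pictured the new carbon-nitrogen bond as partly made and the nitrogen-nitrogen bond as stretched beyond its normal length. The forecaster argued that bond making and bond breaking would both be partial, and that the products should not be greatly more stable than the reactant. The transition state should then sit centrally between the two sides.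

Now the calculated geometry. The four-membered ring at the saddle point shows 1.55 Å for C3-N5 and 1.81 Å for C4-C3 and 1.93 Å for N7-N5 at the transition state. A word on definitions is needed next: the charges are IAO charges and the bond orders are of Wiberg's kind, in the IAO basis, at B3LYP-D3(BJ)/def2-SVP on the data set's geometries. In those terms the calculation gives C3-N5 with a bond order of 0.81 at the transition state, and C4-N7 with a bond order of 1.24. On the two breaking bonds: the bond order of C4-C3 at the transition state, 0.55, and that of N7-N5, 0.52, are about the same. On the new bond against the carbon-carbon bond: at the transition state, C4-C3 is less advanced than C3-N5. For the ring as a whole, on average the three forming and breaking bonds stand at 52% of their change in bond order at the transition state.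

The remaining question is how high the saddle point stands. On the convention: barriers are counted from the reactant as the data set optimised it on its own; unless something else is named they are given in electronic energy, in the gas phase, at B3LYP-D3/TZVP. Bond orders and charges are ours, at B3LYP-D3(BJ)/def2-SVP on the geometries of the RGD1 data set; the energies are that set's own, at B3LYP-D3/TZVP; the set assigned the saddle point to this reaction with a trained classifier, and it reports no path followed from it at a DFT level. The calculation gives a barrier in electronic energy at B3LYP-D3/TZVP in the gas phase (above the reactant as the data set optimised it on its own) that comes to 61.2 kcal/mol. For the two sides it gives a reaction energy of -12.4 kcal/mol in electronic energy at B3LYP-D3/TZVP in the gas phase (between the molecules of the two sides, each as the data set optimised it on its own). For the way back it gives a reverse barrier of 73.6 kcal/mol in electronic energy at B3LYP-D3/TZVP in the gas phase (above the separate products, each as the data set optimised it on its own).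

That leaves the four verdicts. On the barrier: the blind forecast of 58.0 kcal/mol for the barrier in electronic energy at B3LYP-D3/TZVP in the gas phase (above the reactant as the data set optimised it on its own) lies 3.2 kcal/mol under the calculated value. On the new carbon-nitrogen bond: the blind forecast of 1.95 Å for C3-N5 at the transition state is 0.40 Å longer than the calculated value. On the nitrogen-nitrogen bond: the forecast of 1.85 Å for N7-N5 is 0.08 Å shorter than the calculated value and counts as a hit. On the place of the saddle point between the two sides: the blind forecast that the transition state would be central holds: the transition state is central.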